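Two bonds have to be broken in `N#CC[C:8]1(CC#N)[N:4]=[N:7][C:6]2(CCCC2)[S:2]1>>N#CC[C:8](CC#N)=[S+:2][C-:6]1CCCC1.[N:4]#[N:7]`: C8-N4 and N7-C6. No bond between a fresh pair of atoms is drawn.

The step drawn here, read from left to right, is a loss of dinitrogen from a 2,5-dihydro-1,3,4-thiadiazole to a reactive thiocarbonyl ylide, which goes on to a thiirane in the Barton-Kellogg olefination.

The reactant is one molecule built on a five-membered ring, whose atoms run C8, N4, N7, C6, S2 and back to C8. N4 and N7 are the two ring nitrogen atoms, joined to each other by a double bond. S2 is the ring sulfur atom, and it is the link between the two ring carbon atoms. Neither of these carbon atoms bears hydrogen. C8 is a quaternary centre: beyond N4 and S2 it carries two cyanomethyl groups, each a methylene unit ending in a cyano group. C6 is a spiro centre: beyond N7 and S2 it carries the two ends of a chain of four methylene units, which closes a cyclopentane ring with C6 as its fifth member. No atom of the reactant bears a formal charge. Breaking C8-N4 and N7-C6 opens the five-membered ring at both carbon atoms and sets the two nitrogen atoms free as dinitrogen, in which N4-N7 rises to a triple bond. In the ylide, C8-S2 rises to a double bond, and S2 bears a positive formal charge. C6 now has three bonds and bears a negative formal charge.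

In this class one molecule passes through the saddle point; level, geometries and harmonic frequencies: B3LYP-D3(BJ)/def2-SVP; an ideal gas, 298.15 K, 1 atm; barriers count from the reactant at its lowest located minimum. The Gibbs free energy of activation is the electronic barrier plus the changes in zero-point energy and thermal enthalpy, plus the entropy term, which is minus the temperature times the change in entropy. This step's barrier: 30.9 kcal/mol in electronic energy, 27.6 kcal/mol in free energy; the correction is -3.3 kcal/mol. The entropy term alone comes to -1.0 kcal/mol: a single molecule keeps its translation and nearly all its rotation on the way to the saddle point. In the 36 steps counted for this class the median correction is -2.4 kcal/mol, four in five from -3.5 kcal/mol to -1.8 kcal/mol; this step's correction lies inside that range. For a further step of the class: its electronic barrier less 2.4 kcal/mol, margin 1.1 kcal/mol: enough in at least four of five counted steps. Here: 30.9 kcal/mol less 2.4 kcal/mol leaves 28.5 kcal/mol, against 27.6 kcal/mol computed: 0.9 kcal/mol apart, inside the margin.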